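Bonds to make and break in `N/[CH:4]=[CH:5]\C[C:9](=O)[O:2]O>>N[CH:4]([O:2]O)[CH:5]1C[C:9]1=O`: C9-C5 and C4-O2 form, C9-O2 breaks. What changes in this step is this: a carbon-carbon bond forms, a carbon-oxygen bond forms, a carbon-oxygen bond breaks and a carbon-carbon double bond becomes a single bond; the class of this step holds steps that start from one molecule, taken from a public data set and computed anew, that share one pattern of such changes with it. The sorting looks at the changing bonds and at which of them share an atom, at nothing beyond in the molecule; the members hold up to 10 non-hydrogen atoms.

The reactant is an open chain of four carbons, and neither structure carries a formal charge. C4 bears the amino group and one hydrogen and is double-bonded to C5. The amino group and the methylene carbon are drawn cis across that double bond. C5 bears one hydrogen and the methylene carbon, which links it to C9. C9 is the carbonyl carbon of a peroxy acid: besides the carbonyl oxygen it holds O2, and O2 carries the terminal hydroxyl. The atoms of the broken bond each pair with one carbon of the double bond, C9 with C5 and O2 with C4, and C4-C5 drops to a single bond. At the saddle point C4, C5, C9 and O2 form a ring of four atoms. The product is a cyclopropanone: C5, the methylene carbon and C9 make up a three-membered ring, with the carbonyl on C9. Outside that ring, C5 bears C4, which now holds a hydroperoxy group through O2.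

B3LYP-D3(BJ)/def2-SVP, gas phase, for energies, geometries and harmonic frequencies alike; in this class one molecule passes through the saddle point, and both barriers count from the minimum at the reactant end of the path. A barrier with zero-point energy is the electronic barrier plus the change in the energy that vibrations retain at absolute zero. This step's barrier: 64.9 kcal/mol in electronic energy, 62.9 kcal/mol with zero-point energy; the correction is -2.0 kcal/mol. Counted over 120 of the class's steps, the correction has a median of -2.5 kcal/mol; the middle four fifths reach from -3.4 kcal/mol to -1.7 kcal/mol; the step told here lies inside that range. Taking 2.5 kcal/mol off the electronic barrier of each of these steps gave the one with zero-point energy to within 0.9 kcal/mol in at least four cases in five: the margin to keep. Here: 62.4 kcal/mol with the median correction, 62.9 kcal/mol by the calculation: 0.5 kcal/mol apart, inside the margin.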